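Start with what is drawn. The diene `[CH2:3]=[CH:6][C:4](=[CH2:5])F` carries a fluorine on C4, next to its methylene end C5, while the other end, C3, sits on the unsubstituted C6. The alkene partner `[CH2:7]=[CH:8]C(=O)NC` has its N-methyl amide group on C8, and C7 is a plain methylene. Two bonds form, C3-C8 and C5-C7. C6-C4 rises to a double bond, and C3-C6, C4-C5 and C8-C7 each drop to a single bond. The product `CNC(=O)[C@@H]1CC=C(F)CC1` is a cyclohexene with the fluorine on its double bond. At the transition state the reacting atoms form a ring of six atoms, on the endo path.

The forecaster reasoned that the amide carbonyl pulls electron density from the alkene and that this should ease the attack of the diene. It thought an amide a weaker puller than an ester or an aldehyde, so the help was expected to be limited. The fluorine was thought to do hardly anything to the frontier orbitals. The forecaster assumed that bringing the diene into its reactive form would cost a small amount. It therefore expected a barrier in the middle of the usual range for acrylic partners. The forecaster argued that two pi bonds become two sigma bonds, so the reaction should release a great deal of energy.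

A convention comes before any energy: barriers are counted from the separated molecules; unless something else is named they are given in electronic energy, in the gas phase, at ωB97M-V/def2-TZVP//B3LYP-D3(BJ)/def2-SVP. For this saddle point the calculation finds a barrier of 19.1 kcal/mol in electronic energy above the separated molecules at ωB97M-V/def2-TZVP//B3LYP-D3(BJ)/def2-SVP in the gas phase. The blind forecast of 20.5 kcal/mol for the barrier in electronic energy above the separated molecules at ωB97M-V/def2-TZVP//B3LYP-D3(BJ)/def2-SVP in the gas phase came out 1.4 kcal/mol too high, which counts as a hit. On the reaction energy, the blind forecast of -40.0 kcal/mol for the reaction energy in electronic energy between the separate, relaxed molecules of the two sides at ωB97M-V/def2-TZVP//B3LYP-D3(BJ)/def2-SVP in the gas phase came out 7.3 kcal/mol too high.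

Now the same saddle point in other kinds of energy. Zero-point energy is the vibrational energy that a molecule keeps even in its lowest state. With it included one has a barrier of 20.8 kcal/mol in electronic energy with zero-point energy above the separated molecules at ωB97M-V/def2-TZVP//B3LYP-D3(BJ)/def2-SVP in the gas phase. The next kind is a barrier of 20.0 kcal/mol in enthalpy above the separated molecules at ωB97M-V/def2-TZVP//B3LYP-D3(BJ)/def2-SVP in the gas phase. Then comes a barrier of 33.9 kcal/mol in free energy (harmonic, 1 atm) above the separated molecules at ωB97M-V/def2-TZVP//B3LYP-D3(BJ)/def2-SVP in the gas phase. Treating the low modes differently gives a barrier of 34.4 kcal/mol in free energy (low modes after Grimme, 1 atm) above the separated molecules at ωB97M-V/def2-TZVP//B3LYP-D3(BJ)/def2-SVP in the gas phase. With the other standard state it is a barrier of 32.5 kcal/mol in free energy (low modes after Grimme, 1 M) above the separated molecules at ωB97M-V/def2-TZVP//B3LYP-D3(BJ)/def2-SVP in the gas phase.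

The level of theory is the remaining choice: with the saddle point and the minima on both sides kept as optimised at B3LYP-D3(BJ)/def2-SVP, the barrier in electronic energy above the separated molecules in the gas phase comes to 12.2 kcal/mol at B3LYP-D3(BJ)/def2-SVP, 12.2 kcal/mol at B3LYP-D3(BJ)/6-31G(d), 16.9 kcal/mol at M06-2X/6-311+G(d,p), 18.6 kcal/mol at ωB97X-D/6-311+G(d,p) and 19.1 kcal/mol at ωB97M-V/def2-TZVP. Against the geometry's own level, in electronic energy in the gas phase, the change from B3LYP-D3(BJ)/def2-SVP to M06-2X/6-311+G(d,p)//B3LYP-D3(BJ)/def2-SVP raises the barrier, counted from the separated molecules, by 4.7 kcal/mol. Likewise, in electronic energy in the gas phase, the change from B3LYP-D3(BJ)/def2-SVP to ωB97X-D/6-311+G(d,p)//B3LYP-D3(BJ)/def2-SVP raises the barrier, counted from the separated molecules, by 6.4 kcal/mol.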